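The forecaster's first thought on seeing the structures went to the ring: `COC(=O)O[C:7]1=[CH:9][C@@H:6](c2ccccc2)[S:5](=O)(=O)[CH2:8]1>>COC(=O)O[C:7](/[CH:9]=[CH:6]\c1ccccc1)=[CH2:8].O=[S:5]=O`. The forecaster pictured the sulfur leaving with both its oxygens in one concerted motion.

The step drawn here, read from left to right, is a cheletropic loss of sulfur dioxide from a 3-sulfolene to a diene.

Reading the drawing, for my own later use: the ring has five atoms, S5, C6, C9, C7 and C8. S5 carries two oxygens and sits between C6 and C8. C6 bears the phenyl group and one hydrogen, C8 is a methylene, and C7 bears the carbonate oxygen and is double-bonded to C9. The two bonds that break are C6-S5 and C8-S5. On the product side C7 is double-bonded to C8 and C9 is double-bonded to C6, while C7-C9 has dropped to a single bond. The phenyl group stays on C6.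

The forecaster reasoned that the phenyl group on C6 would make the two breaks unequal. Stretching C6-S5 should produce a benzylic centre that the phenyl ring would stabilize, while C8 should get no such help. The forecaster expected C6-S5 to be clearly the longer of the two at the transition state, with both bonds stretched beyond a normal carbon-sulfur single bond. The forecaster judged that the transition state would be central. Bond breaking should be under way by then, and the gain from releasing sulfur dioxide should be only partly realized. The forecaster argued that the phenyl group should lower the barrier relative to the unsubstituted ring. The entropy term was thought to help slightly.

Now the calculation, distances to begin with. The two bonds to sulfur start out as a C6-S5 distance of 1.89 Å at the reactant end of the path and a C8-S5 distance of 1.84 Å. The optimised saddle point has a C6-S5 distance of 2.53 Å at the transition state. The forecast of 2.60 Å for C6-S5 was 0.07 Å too long, which counts as a hit. Its partner bond comes in with a C8-S5 distance of 2.20 Å. The forecast of 2.30 Å for C8-S5 was 0.10 Å too long, which counts as a hit. Side by side, C6-S5 at the transition state, 2.53 Å, is longer than C8-S5, 2.20 Å.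

The motion across the saddle comes next, with a single imaginary frequency of 277i cm-1. In that motion, C6-S5 makes up 41% of the stretching of the two breaking bonds in the imaginary mode, and C8-S5 makes up 59% of the stretching of the two breaking bonds in the imaginary mode.

For how far the bonds have come, note the definitions: the bond orders are of Wiberg's kind, in the IAO basis and the charges are IAO charges, at B3LYP-D3(BJ)/def2-SVP. The bonds to sulfur stand at C6-S5 with a bond order of 0.23 at the transition state and C8-S5 with a bond order of 0.41. The carbon chain shows C6-C9 with a bond order of 1.38, C7-C8 with a bond order of 1.29 and C9-C7 with a bond order of 1.45. Sulfur itself carries 1.89 e on S5 at the reactant end of the path and 1.48 e on S5 at the transition state. In terms of progress, C6-S5 has made 67% of its change in bond order, while C8-S5 has made 48% of its change in bond order. The two breaking bonds have made 58% of their change in bond order on average, and the saddle has a synchronicity of 0.83 at the transition state. The blind forecast that the transition state would be central holds: the saddle point is central.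

Energies come last, and one convention covers them: energies are given in free energy (harmonic, 1 M) at ωB97M-V/def2-TZVP//B3LYP-D3(BJ)/def2-SVP in the gas phase, unless something else is named, and a barrier is counted from the reactant at its lowest located minimum. The path has a single stage. For the step as a whole the calculation gives a 2.8 kcal/mol reaction energy in free energy (harmonic, 1 M) between the separate, relaxed molecules of the two sides at ωB97M-V/def2-TZVP//B3LYP-D3(BJ)/def2-SVP in the gas phase. The climb to the saddle comes out as a barrier of 31.5 kcal/mol in free energy (harmonic, 1 M) above the reactant at its lowest located minimum at ωB97M-V/def2-TZVP//B3LYP-D3(BJ)/def2-SVP in the gas phase. The blind forecast of 28.0 kcal/mol for the barrier in free energy (harmonic, 1 M) above the reactant at its lowest located minimum at ωB97M-V/def2-TZVP//B3LYP-D3(BJ)/def2-SVP in the gas phase was 3.5 kcal/mol too low.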